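Start with what is drawn: `[CH2:2]=[S+:5][O-:6].C[C:9]#[C:4]c1ccc([N+](=O)[O-])cc1>>C[C:9]1=[C:4](c2ccc([N+](=O)[O-])cc2)[CH2:2][S:5][O:6]1`. On the left partner, C2 is a methylene end bonded to S5, and S5 carries O6. On the other partner, a triple bond joins C4 and C9; C4 carries a benzene ring bearing a nitro group, and C9 carries a methyl group.

As drawn, from left to right, this step is a 1,3-dipolar cycloaddition of a sulfine (a thiocarbonyl oxide) to an alkyne.

Two new bonds form, C2-C4 and O6-C9. C2-S5 drops to a single bond, and C4-C9 is drawn triple on the left and double on the right. The product holds a ring of five atoms: three carbons, one sulfur and one oxygen.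

The forecaster reasoned that bending the alkyne and the sulfine toward the ring would cost energy. It expected conjugation between the alkyne and the benzene ring to be lost along the way. The forecaster thought the nitro group should help C2 engage C4. It judged that negative character developing on C9 would still cost something. On the energy of the whole step, the forecaster reasoned that a weak carbon-sulfur pi bond and one pi component of the triple bond would be traded for the two new single bonds. It expected the weak sulfur-oxygen bond in the ring to temper the gain. The forecaster concluded that the step should still release energy on balance.

How high is the climb? Barriers are counted from the separated molecules; unless something else is named they are given in electronic energy, in the gas phase, at ωB97M-V/def2-TZVP//B3LYP-D3(BJ)/def2-SVP. The calculation arrives at a 22.3 kcal/mol barrier in electronic energy above the separated molecules at ωB97M-V/def2-TZVP//B3LYP-D3(BJ)/def2-SVP in the gas phase. The blind forecast of 18.0 kcal/mol for the barrier in electronic energy above the separated molecules at ωB97M-V/def2-TZVP//B3LYP-D3(BJ)/def2-SVP in the gas phase lies 4.3 kcal/mol under the calculated value.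

Now the kind of energy. Zero-point energy brings a 23.5 kcal/mol barrier in electronic energy with zero-point energy above the separated molecules at ωB97M-V/def2-TZVP//B3LYP-D3(BJ)/def2-SVP in the gas phase. The enthalpy of activation is the heat content of the saddle point minus that of the separated molecules, with vibrational and thermal energy counted in. That count yields a 22.9 kcal/mol barrier in enthalpy above the separated molecules at ωB97M-V/def2-TZVP//B3LYP-D3(BJ)/def2-SVP in the gas phase. Free energy comes out as a 36.8 kcal/mol barrier in free energy (harmonic, 1 atm) above the separated molecules at ωB97M-V/def2-TZVP//B3LYP-D3(BJ)/def2-SVP in the gas phase. Treating the low modes separately yields a 36.9 kcal/mol barrier in free energy (low modes after Grimme, 1 atm) above the separated molecules at ωB97M-V/def2-TZVP//B3LYP-D3(BJ)/def2-SVP in the gas phase. Changing the standard state leads to a 34.9 kcal/mol barrier in free energy (harmonic, 1 M) above the separated molecules at ωB97M-V/def2-TZVP//B3LYP-D3(BJ)/def2-SVP in the gas phase. With both changes in place, the figure is a 35.0 kcal/mol barrier in free energy (low modes after Grimme, 1 M) above the separated molecules at ωB97M-V/def2-TZVP//B3LYP-D3(BJ)/def2-SVP in the gas phase. Going from electronic energy to free energy (harmonic, 1 M) at B3LYP-D3(BJ)/def2-SVP in the gas phase raises the barrier, counted from the separated molecules, by 12.6 kcal/mol.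

Next, keep the geometries and swap the method: with the saddle point and the minima on both sides kept as optimised at B3LYP-D3(BJ)/def2-SVP, the barrier in electronic energy above the separated molecules in the gas phase comes to 12.5 kcal/mol at B3LYP-D3(BJ)/def2-SVP, 15.8 kcal/mol at M06-2X/6-31G(d), 22.8 kcal/mol at M06-2X/def2-TZVP, 11.9 kcal/mol at PBE0-D3(BJ)/def2-SVP and 22.3 kcal/mol at ωB97M-V/def2-TZVP. Taken one at a time, set against B3LYP-D3(BJ)/def2-SVP, M06-2X/6-31G(d)//B3LYP-D3(BJ)/def2-SVP raises the barrier, counted from the separated molecules, by 3.3 kcal/mol, both in electronic energy in the gas phase. Moving on, set against B3LYP-D3(BJ)/def2-SVP, M06-2X/def2-TZVP//B3LYP-D3(BJ)/def2-SVP raises the barrier, counted from the separated molecules, by 10.3 kcal/mol, both in electronic energy in the gas phase. Likewise, set against B3LYP-D3(BJ)/def2-SVP, PBE0-D3(BJ)/def2-SVP//B3LYP-D3(BJ)/def2-SVP moves the barrier, counted from the separated molecules, by 0.6 kcal/mol, which counts as about the same, both in electronic energy in the gas phase.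

Continuum solvent comes in at the end. Going from the gas phase to a conductor-like polarizable continuum model of acetonitrile at B3LYP-D3(BJ)/def2-SVP, in electronic energy, raises the barrier, counted from the separated molecules, by 2.8 kcal/mol, while going from the gas phase to the SMD (solvation model based on density) continuum model of acetonitrile at B3LYP-D3(BJ)/def2-SVP, in electronic energy, raises the barrier, counted from the separated molecules, by 2.1 kcal/mol. Going from the gas phase to a conductor-like polarizable continuum model of toluene at B3LYP-D3(BJ)/def2-SVP, in electronic energy, raises the barrier, counted from the separated molecules, by 1.5 kcal/mol, while going from the gas phase to the SMD (solvation model based on density) continuum model of toluene at B3LYP-D3(BJ)/def2-SVP, in electronic energy, raises the barrier, counted from the separated molecules, by 1.2 kcal/mol.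

Where does the step lead? The path shows a reaction energy in electronic energy between the minima at the two ends of the path at B3LYP-D3(BJ)/def2-SVP in the gas phase that comes to -55.9 kcal/mol. The path also shows a reaction energy in electronic energy between the minima at the two ends of the path at ωB97M-V/def2-TZVP//B3LYP-D3(BJ)/def2-SVP in the gas phase that comes to -46.3 kcal/mol. The step ends with a reaction energy in electronic energy between the separate, relaxed molecules of the two sides at ωB97M-V/def2-TZVP//B3LYP-D3(BJ)/def2-SVP in the gas phase that comes to -51.3 kcal/mol. The blind forecast of -40.0 kcal/mol for the reaction energy in electronic energy between the separate, relaxed molecules of the two sides at ωB97M-V/def2-TZVP//B3LYP-D3(BJ)/def2-SVP in the gas phase lies 11.3 kcal/mol over the calculated value.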